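`C[C:4]#[N+:7][CH-:3][C:5](C#N)=[C:6](C)[CH3:8]>>C/[CH:4]=[N:7]/[CH:3]=[C:5](/C#N)[C:6](C)=[CH2:8]`

`CC(=O)O[C:5]([CH-:3][N+:7]#[C:4]C)=[C:6](C)[CH3:8]>>CC(=O)O/[C:5](=[CH:3]/[N:7]=[CH:4]/C)[C:6](C)=[CH2:8]`

Read from left to right, both reactions drawn here are of one class: each is a [1,6] shift of hydrogen from a methyl group, cis to the dipole on the far carbon of the vinyl group, to the nitrile carbon of a C-vinyl nitrile ylide, giving a 2-azatriene.

One substituent separates the two reactants: the cyano member carries a cyano group on C5, and the acetoxy member carries an acetoxy group, bound through an oxygen atom, on that same carbon. Each reactant is a nitrile ylide with a vinyl group on C3. C4 bears a methyl group and a triple bond to the positively charged N7; N7 is joined to the negatively charged C3, and C3 to C5. C5 is double-bonded to C6, which bears two methyl groups, one of them containing C8. In both reactions the H8-C4 bond forms and the H8-C8 bond breaks. In the same step, C8-C6 rises to a double bond, C5-C3 rises to a double bond, and C6-C5 drops to a single bond. The changed group thus sits on neither carbon that exchanges H8: its atom, C5, lies two bonds from C8 and three bonds from C4. The products are neutral azatrienes. In each, C4 carries the former H8 and a double bond to N7, the cyano or acetoxy group stays on C5, and a methyl group remains on C6.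

The two barriers have the same kind of zero: the reactant at its lowest located minimum; gaps of 1.0 kcal/mol or less are left uncalled; all barriers here come from one level, B3LYP-D3(BJ)/def2-SVP, in the gas phase; one set of geometries, from B3LYP-D3(BJ)/def2-SVP, serves both kinds of energy, and the harmonic frequencies come from there too; a free energy here means 298.15 K and an ideal gas at 1 atm for every molecule.

In electronic energy the barrier is 12.1 kcal/mol for the cyano member and 13.0 kcal/mol for the acetoxy member; the gap, 0.9 kcal/mol, is too close to call.

For the cyano member the barrier in free energy is 11.6 kcal/mol, for the acetoxy member it is 13.6 kcal/mol; the cyano member's is the lower by 2.0 kcal/mol.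

Going from electronic energy to free energy, the barrier of the cyano member moves by -0.5 kcal/mol, that of the acetoxy member by +0.6 kcal/mol; the gap between the two, counted as the acetoxy member's barrier less the cyano member's, changes from +0.9 kcal/mol to +2.0 kcal/mol, by 1.1 kcal/mol.

For the 123 pairs counted in this class, which 113 reactions make up, 0.7 kcal/mol is the median size of a barrier's move and 0.3 kcal/mol that of a gap's; eight of ten gaps move by 0.8 kcal/mol or less; the order that is called in electronic energy, in 40 pairs, stands in free energy in 30, is turned round in none and is too close to call in 10; this pair is one of those counted.

With a further pair of the class in view, what the gap is in electronic energy serves as the estimate in free energy, and eight of ten stay within 0.8 kcal/mol of that; a barrier by itself moves by 0.7 kcal/mol in the median, at least twice as far as a gap (0.3 kcal/mol); none of these numbers says how accurate the harmonic treatment is.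

This pair's gap moves by 1.1 kcal/mol, beyond the allowance of 0.8 kcal/mol; too close to call in electronic energy, the pair's order is called in free energy: the cyano member has the lower barrier.

How often such an estimate holds was counted on some computed cases of the class; for further cases it may hold less often.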